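`C1CS[C@H](c2ccc(c(OC[CH:4]=[CH2:9])[c:5]2)OC)N(NC(c2n(C)c(c(Br)c2)Br)=O)C1=O`

How far apart are C4 and C5 at the transition state of this ring closure? I write the step down and read it: `C1CS[C@H](c2ccc(c(OC[CH:4]=[CH2:9])[c:5]2)OC)N(NC(c2n(C)c(c(Br)c2)Br)=O)C1=O>>COc1ccc([C@H]2SCCC(N2NC(=O)c2cc(Br)c(Br)n2C)=O)[c:5]2[C@@H:4](COc12)[CH2:9]`.

The step is an attack of an aryl radical on an allyl group that makes a five-membered ring.

I start on the left. C5 is the aryl carbon with the open valence. One ring neighbour of C5 carries the allyl oxygen. The other ring neighbour carries a six-membered ring that holds sulfur and nitrogen. The methoxy group stands next to the allyl oxygen. I follow the chain: oxygen, a methylene group, then C4, then C9. C4 is the inner alkene carbon. C9 is the terminal one, with two hydrogens.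

Now the bonds. One bond forms, C4-C5. Nothing breaks as drawn. C9-C4 drops to a single bond. On the right, C9 is a methylene carbon that carries the open valence.

That leaves two geometric questions. How long is the forming bond at the transition state? What has happened to the alkene bond there? The computed structure shows C4-C5 at 2.39 Å in the transition state and C9-C4 at 1.34 Å at the saddle point. For comparison, I set the alkene bond on both sides: C9-C4 at 1.32 Å at the start of the path and C9-C4 at 1.49 Å at the path's end. The new bond in the product has a C4-C5 distance of 1.53 Å at the product end.

Next question: how high is the climb? I fix the convention: barriers count from the minimum at the start of the path, in gas-phase free energy (Grimme's treatment of low modes, at 298 K and 1 atm). OrbMol v2 (a neural network potential) yielded the structures and energies. The ring closure has a barrier that comes to 2.5 kcal/mol. The path started from one starting conformer.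

Last question: where does the step finish? The calculation closes it with a reaction energy of -34.4 kcal/mol from start to end of the path. The potential imitates ωB97M-V with def2-TZVPD.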